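Exam question: which bonds change in `C[Si](C)(C)C/[C:8]([CH:7]=[CH2:4])=[CH:5]/[CH:6]=[C:3]=O>>C[Si](C)(C)C[C:8]1=[CH:7][CH2:4][C:3](=O)[CH:6]=[CH:5]1`, and what barrier does this step have?

Read off the structures as drawn, C8 is the branching carbon of the open chain: it bears a trimethylsilylmethyl group, it is joined to C7 by a single bond, and it is joined to C5 by a double bond. C7 and C4 make up a vinyl group: C7 carries one hydrogen, and C4 is its methylene end with two hydrogens. C5 and C6 carry one hydrogen each. C3 is the central carbon of the ketene unit: it bears no hydrogen and has double bonds to C6 and to the oxygen. The double bond C5-C8 is drawn with C6 and C7 on one side, and the trimethylsilylmethyl group stands across from C6.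

The step drawn here, read from left to right, is a six-electron ring closure of a dienylketene to a cyclohexa-2,4-dienone.

Traced from the ketene end, the chain runs C3, C6, C5, C8, C7, C4: six carbons, with C3 and C4 as its two ends. These two ends are joined: C3-C4 forms, and it is the one new bond of the step. No bond breaks. In the same step, C3-C6 drops to a single bond, C6-C5 rises to a double bond, C5-C8 drops to a single bond, C8-C7 rises to a double bond, and C7-C4 drops to a single bond. No bond to silicon changes, and the carbon-oxygen double bond stays as drawn.

The product is a six-membered carbocycle. In it, C4 is a ring methylene bonded to C3, and C3 is a ketone carbon standing between C4 and C6. The trimethylsilylmethyl group stays on C8, now a ring carbon.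

Counted from the reactant at its lowest located minimum; in this class one molecule passes through the saddle point; all at B3LYP-D3(BJ)/def2-SVP, geometries and harmonic frequencies too, as an ideal gas at 298.15 K and 1 atm.

From electronic to Gibbs free energy a barrier adds three changes: zero-point energy, thermal enthalpy, and entropy times minus the temperature.

This reaction's barrier: 11.4 kcal/mol in electronic energy, 12.6 kcal/mol in free energy; the correction is +1.2 kcal/mol.

The entropy term alone comes to +2.2 kcal/mol: a single molecule keeps its translation and nearly all its rotation on the way to the saddle point.

66 reactions counted for the class: a median correction of +1.3 kcal/mol, four in five between +0.7 kcal/mol and +2.1 kcal/mol; here it lies inside that range.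

For a further reaction of the class: its electronic barrier plus 1.3 kcal/mol, margin 0.8 kcal/mol: enough in at least four of five counted reactions.

Here: 11.4 kcal/mol plus 1.3 kcal/mol makes 12.7 kcal/mol, against 12.6 kcal/mol computed: 0.1 kcal/mol apart, inside the margin.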